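Can you walk me through this step, `C=[CH:4]/[N:6]=C(\N)O>>C=[C-:4]/[NH+:6]=C(\N)O`, and tell me how high its barrier is and where its transition state lies?

Gladly, and let us begin with nothing but the drawing. Take the left side and read outward from the two labelled heavy atoms. C4 carries H4, it has a double bond to a methylene end, and it has a single bond to N6. N6 has that single bond to C4 and a double bond to the next carbon, and that carbon bears an amino group and a hydroxyl group. The two reacting atoms are neighbours.

Now the right side. The former H4 is on N6, C4 has a formal negative charge, and N6 has a formal positive charge. The methylene end, the amino group and the hydroxyl group are attached just where they were on the left. Two bonds change in this step: N6-H4 forms and C4-H4 breaks.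

What would one expect from these structures alone? The forecaster pictured C4, H4 and N6 in a tight triangle at the saddle point. It reasoned that H4 would be poorly bonded to both partners there. The forecaster inferred its estimate of the barrier from that tight triangle. The forecaster argued that the charge-separated product would be less stable than the neutral reactant. It reasoned that the transition state should then resemble that product and be late, with C4-H4 largely broken and N6-H4 mostly formed. The forecaster reasoned that H4 would have to be pulled away from C4 before N6 could reach it, so the loss of C4-H4 should come first and the gain of N6-H4 should follow. It expected a path in one stage, through a single saddle with no intermediate.

Now let us walk the path from the reactant end, with the numbers of the calculation. One convention covers them: barriers are counted from the minimum at the reactant end of the path; unless something else is named they are given in electronic energy, in the gas phase, at B3LYP-D3(BJ)/def2-SVP. The bond orders are of Wiberg's kind, in the IAO basis.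

H4 is the atom to keep your eye on. At each stop, look at its distance to C4 and to N6, and at the bond order of each. In the calculation, 29% into the stretch of the path in which the bonds change, the electronic energy at B3LYP-D3(BJ)/def2-SVP in the gas phase stands at 73.8 kcal/mol above the minimum at the reactant end of the path; N6-H4 is 1.34 Å long (bond order 0.21), C4-H4 is 1.26 Å long (0.68).

Do the two bonds change together, or one after the other? C4-H4 is half changed at 48% of the stretch of the path in which the bonds change, and N6-H4 is half changed at 50% of that stretch. The blind forecast that C4-H4 would change before N6-H4 along the path stays open: the calculation does not settle it.

What of the shape of the whole profile? The forecast that the path would run in one stage holds: the path runs in one stage.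

Where, then, does the saddle point stand? The transition state lies at 56% of the stretch of the path in which the bonds change. For its position, the blind forecast that the transition state would be late holds: judged by how far the bond changes have come, the transition state is late.

Now go to that saddle point and look at the two bonds once more: 56% into the stretch of the path in which the bonds change, the electronic energy at B3LYP-D3(BJ)/def2-SVP in the gas phase stands at 85.4 kcal/mol above the minimum at the reactant end of the path; N6-H4 is 1.17 Å long (bond order 0.51), C4-H4 is 1.42 Å long (0.36). Note that the point at 56% of that stretch is not the path's end: its energy stands 32.3 kcal/mol above the minimum at the product end of the path. The step as a whole has a reaction energy in electronic energy between the minima at the two ends of the path at B3LYP-D3(BJ)/def2-SVP in the gas phase that comes to 53.1 kcal/mol.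

So how high is the climb you asked about? The step carries an 85.4 kcal/mol barrier in electronic energy above the minimum at the reactant end of the path at B3LYP-D3(BJ)/def2-SVP in the gas phase. Beside it stands an 86.9 kcal/mol barrier in electronic energy above the minimum at the reactant end of the path at ωB97M-V/def2-TZVP//B3LYP-D3(BJ)/def2-SVP in the gas phase. The blind forecast of 60.0 kcal/mol for the barrier in electronic energy above the minimum at the reactant end of the path at B3LYP-D3(BJ)/def2-SVP in the gas phase came out 25.4 kcal/mol too low.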